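How close can a forecast made from the structures alone come to the transition state of this step?

Begin with what the forecaster had in front of it: the drawn structures and the bonds that change. It saw no distance, no charge and no energy from the calculation. You can look at the same drawing and try it yourself before reading on: `C[C:1]#[N+:9][CH2-:6].CCO[CH:7]=[C:2](C)C>>CCO[C@H:7]1[C:1](C)=[N:9][CH2:6][C:2]1(C)C`. As drawn, from left to right, this step is a 1,3-dipolar cycloaddition of a nitrile ylide to an alkene. Partner A is `[CH2-:6][N+:9]#[C:1]C`, which bears C1, C6 and N9, and partner B is `CCO[CH:7]=[C:2](C)C`, which bears C2 and C7.

Read off the drawing, two bonds form, C1-C7 and C6-C2. C7-C2 drops to a single bond, and C1-N9 drops from a triple to a double bond. The product carries a five-membered ring. The ethoxy group sits on C7, two methyl groups sit on C2 and a further methyl group sits on C1. C6 is a methylene end with a formal negative charge, and its neighbour N9 bears a formal positive charge.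

Now follow the forecaster's thinking. The forecaster pictured C6 as a strongly nucleophilic, carbanion-like end. It reasoned that partner B would be nucleophilic at C2 as well. The pairing of C6 with C2 would then join the two most electron-rich centres. The two methyl groups on C2 should hinder the approach. The forecaster concluded that C6-C2 should stay long at the transition state, and that C1-C7 should be the shorter of the two.

The same thoughts should carry over to the height of the climb. The forecaster judged the electronic match to be poor, and it reasoned that this and the methyl groups would lift the barrier above that of an unsubstituted alkene. The high energy of partner A and the energy set free on closing the ring should keep that barrier in check. The forecaster reasoned that the forming bonds would still be distant from their final lengths and partner A only partly bent, so that the transition state should sit in the middle of the path.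

Now turn to the calculation, one item at a time. It locates a saddle point with a single imaginary frequency of 398i cm-1. Take the bond at the carbon that bears the ethoxy group: the optimised structure has a C1-C7 distance of 2.34 Å at the transition state. The forecast of 2.25 Å for C1-C7 proved 0.09 Å too short, which counts as a hit. At the other end of partner A, the same structure has a C6-C2 distance of 2.52 Å. The forecast of 2.55 Å for C6-C2 proved 0.03 Å too long, which counts as a hit. For scale, the finished bonds come to a C1-C7 distance of 1.53 Å at the product end of the path and a C6-C2 distance of 1.56 Å.

Distances are one way to ask how the step stands at the saddle point, and there is a second way. By bond order is meant the Wiberg bond order in the IAO basis, by charge the IAO charge, at B3LYP-D3(BJ)/def2-SVP. The forming bonds show C1-C7 with a bond order of 0.25 at the transition state and C6-C2 with a bond order of 0.23. Inside the partners, the same structure has C7-C2 with a bond order of 1.58 and C6-N9 with a bond order of 1.42. Expressed as progress, C1-C7 has covered 26% of the way to its product bond order, and C6-C2 has covered 24% of the way to its product bond order. On average the two forming bonds stand at 25% of their change in bond order. The blind forecast that the transition state would be central does not hold: this is an early transition state.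

Follow the motion along the path next. Here along the path the bonds change in one stage, and along the path C1-C7 and C6-C2 change together. Across the saddle point itself, C1-C7 makes up 37% of the stretching of the two forming bonds in the imaginary mode, and C6-C2 makes up 63% of the stretching of the two forming bonds in the imaginary mode.

Take the charges on the two carbons of partner A as well. The calculation has C1 with a charge of -0.04 e at the reactant end of the path and C6 with a charge of -0.32 e. The saddle point then has C1 with a charge of 0.07 e at the transition state and C6 with a charge of -0.26 e.

That leaves the energies, and they need a convention: unless something else is named, an energy here is an electronic energy at ωB97M-V/def2-TZVP on geometries from B3LYP-D3(BJ)/def2-SVP in the gas phase and a barrier is counted from the complex of the two partners. For the frontier orbitals of the partners, the gap from the HOMO of partner A to the LUMO of partner B at B3LYP-D3(BJ)/def2-SVP, 6.3 eV, is larger than the gap from the HOMO of partner B to the LUMO of partner A at B3LYP-D3(BJ)/def2-SVP, 5.5 eV. The whole step comes with a reaction energy of -68.6 kcal/mol between the minima at the two ends of the path, in electronic energy at ωB97M-V/def2-TZVP//B3LYP-D3(BJ)/def2-SVP in the gas phase. The remaining question is the height of the climb, and the calculation gives a barrier that comes to 17.1 kcal/mol above the complex of the two partners, in electronic energy at ωB97M-V/def2-TZVP//B3LYP-D3(BJ)/def2-SVP in the gas phase. The blind forecast of 14.0 kcal/mol for the barrier in electronic energy above the complex of the two partners at ωB97M-V/def2-TZVP//B3LYP-D3(BJ)/def2-SVP in the gas phase proved 3.1 kcal/mol too low.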